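A: Here is the problem. Take the rearrangement `N#[C:5][CH2:7]O[C:6](N)=[O:3]>>N#[C:5][O:3][C:6]1(N)O[CH2:7]1`. What follows is electronic energy at B3LYP-D3/TZVP in the gas phase wherever nothing else is named, with each barrier counted from the reactant as the data set optimised it on its own. The energies are the RGD1 data set's own, at B3LYP-D3/TZVP; the set assigned the saddle point to this reaction with a trained classifier and reports no path followed from it at a DFT level; bond orders and charges are ours, at B3LYP-D3(BJ)/def2-SVP on the data set's geometries. How high is the barrier, and where between the two sides does the transition state stand?

B: Read the structures for me.

A: In the reactant C7 is a methylene carbon that carries the cyano carbon C5 and an ether oxygen. That oxygen is bonded to the carbamate carbon C6, which also holds an amino group and the carbonyl oxygen O3. In the product C5 sits on O3, and C7, C6 and the ether oxygen make a ring of three atoms.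

B: Which bonds change, then?

A: C7-C5 breaks. C5-O3 forms, and C7-C6 forms, which closes the small ring. C6-O3 drops to a single bond. The reacting atoms C5, C7, C6 and O3 form a ring of four atoms at the saddle point.

B: What does that four-membered arrangement look like in distances?

A: The calculation gives C7-C6 at 1.96 Å and C5-O3 at 1.36 Å and C7-C5 at 2.16 Å at the transition state.

B: Distances alone do not tell me how much bonding is there. What are we counting with?

A: A word on definitions: charges are IAO charges and bond orders are Wiberg bond orders in the IAO basis, at B3LYP-D3(BJ)/def2-SVP on the data set's geometries. For the carbonyl bond the calculation gives a bond order of 1.01 for C6-O3 at the transition state.

B: And how far has each of the three forming and breaking bonds come?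

A: For the cyano shift, C5-O3 has made 83% of its change in bond order, and C7-C5 has made 72% of its change in bond order. For the ring closure, C7-C6 has made 31% of its change in bond order.

B: How do the two new bonds compare with each other?

A: On that comparison, the bond order of C7-C6 at the transition state, 0.30, is smaller than that of C5-O3, 0.96.

B: And the two bonds at C7?

A: At the transition state, C7-C6 is less advanced than C7-C5.

B: Where does that place the saddle point as a whole?

A: The calculation says that on average the three forming and breaking bonds stand at 62% of their change in bond order at the transition state, and the saddle point is late.

B: Now the energies. What does the product side cost?

A: The calculation gives a reaction energy in electronic energy at B3LYP-D3/TZVP in the gas phase (between the molecules of the two sides, each as the data set optimised it on its own) that comes to 57.3 kcal/mol.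

B: And the climb itself?

A: The calculation gives a 109.6 kcal/mol barrier in electronic energy at B3LYP-D3/TZVP in the gas phase (above the reactant as the data set optimised it on its own).

B: And the way back?

A: For that direction the calculation gives a 52.3 kcal/mol reverse barrier in electronic energy at B3LYP-D3/TZVP in the gas phase (above the product as the data set optimised it on its own).

The answer: a barrier of 109.6 kcal/mol in electronic energy at B3LYP-D3/TZVP in the gas phase (above the reactant as the data set optimised it on its own); a late transition state.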